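Question: how does `C[c:5]1o[cH:1][cH:9][c:6]1N` close to the bicyclic isomer `CC12OC1C=C2N`, and what does that single step cost?

Start with the drawn structures. C5 and C1 are the two ring carbons on either side of the ring oxygen. C5 carries a methyl group, C1 a hydrogen. C6, next to C5, carries the amino group, and C9 links C6 to C1. One bond forms, C5-C1, across the five-membered ring. No bond breaks. In the product the oxygen, C5 and C1 make a three-membered ring, which shares the C5-C1 edge with a four-membered ring through C9 and C6.

From the structures alone, the forecaster reasoned that the delocalisation of the ring would have to be given up before the new bond returns anything. It thought that the methyl and amino groups should do little on balance, so the intrinsic cost should decide the barrier. The forecaster expected a very high barrier. It also expected the two carbons to be close already at the saddle point, since it pictured that point as lying near the bicyclic product.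

Now the transition state, where C5, C1 and the oxygen between them form a ring of three atoms. The optimised structure has C5-C1 measuring 1.80 Å at the transition state, to be set against C5-C1 measuring 1.46 Å at the product end of the path. On this distance, the blind forecast of 1.95 Å for C5-C1 at the transition state came out 0.15 Å too long, which counts as a hit. How far has the bond come? A note on terms: by bond order is meant the Wiberg bond order in the IAO basis, by charge the IAO charge, at B3LYP-D3(BJ)/def2-SVP. The new contact shows a bond order of 0.39 for C5-C1 at the transition state, and C5-C1 has covered 32% of the way to its product bond order. Around the ring the calculation finds a bond order of 1.20 for C5-C6, a bond order of 1.10 for C6-C9 and a bond order of 1.16 for C1-C9. As to its place on the path, the transition state is early, and the path runs in one stage. By its place on the path and by the new bond's order, the saddle point thus lies earlier than the forecaster pictured.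

What remains is the energy. By convention, energies are given in electronic energy at ωB97M-V/def2-TZVP//B3LYP-D3(BJ)/def2-SVP in the gas phase, unless something else is named, and a barrier is counted from the minimum at the reactant end of the path. The step ends at a reaction energy of 56.0 kcal/mol in electronic energy between the minima at the two ends of the path at ωB97M-V/def2-TZVP//B3LYP-D3(BJ)/def2-SVP in the gas phase. To reach the saddle point the molecule has to pass a barrier in electronic energy above the minimum at the reactant end of the path at ωB97M-V/def2-TZVP//B3LYP-D3(BJ)/def2-SVP in the gas phase that comes to 96.6 kcal/mol. The blind forecast of 72.0 kcal/mol for the barrier in electronic energy above the minimum at the reactant end of the path at ωB97M-V/def2-TZVP//B3LYP-D3(BJ)/def2-SVP in the gas phase came out 24.6 kcal/mol too low.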